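`O=C[C:2](=[CH2:7])[CH2:3][O:9][C:1]#[N:4]`

An aldehyde group sits on C2, the middle carbon of the allyl unit in `O=C[C:2](=[CH2:7])[CH2:3][O:9][C:1]#[N:4]`. C2 holds the methylene carbon C7 through a double bond and the methylene carbon C3 through a single bond. C3 bears the oxygen O9, and O9 carries a cyano group, with C1 as its carbon and N4 as its nitrogen. The reacting atoms C7, C2, C3, O9, C1 and N4 form a ring of six atoms at the transition state. At one end of that ring the O9-C3 bond breaks, and at the other the N4-C7 bond forms. C2-C7 drops to a single bond, and C3-C2 rises to a double bond. N4-C1 drops from a triple to a double bond, and C1-O9 rises to a double bond. What is new in `O=C[C:2]([CH2:7][N:4]=[C:1]=[O:9])=[CH2:3]` is an isocyanate group on C7, while C3 is now the terminal methylene on C2.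

A card (a summary in numbers, counted over reactions of one class) of this reaction's class rests on 34 reactions that we have computed ourselves; each is, as drawn, a [3,3]-sigmatropic rearrangement of an allylic cyanate or thiocyanate to an isocyanate or isothiocyanate; without exception they start from an allyl cyanate. The card's members are told apart by the group on the middle allyl carbon of the cyanate; no other drawn feature differs among them. The setting: electronic energy, ωB97M-V/def2-TZVP//B3LYP-D3(BJ)/def2-SVP, the gas phase; a barrier is measured from the minimum at the reactant end of the path. The card's median barrier is 20.0 kcal/mol, and eight of ten of its barriers lie between 18.8 kcal/mol and 23.4 kcal/mol. The card checks itself: one member is left out and estimated by the median of the rest, and so each in turn; the mean miss is 1.3 kcal/mol, and for 79% of the members the estimate comes within two kcal/mol. The estimate for this reaction is 20.1 kcal/mol: the median of the members beside it. This reaction's calculated barrier is 19.4 kcal/mol. Among the card's barriers this one lies inside the span that holds eight of ten. At 0.7 kcal/mol too high, the estimate's miss is smaller than the card's mean error of 1.3 kcal/mol. At the saddle point, for N4-C7 eight of ten of the card's reactions have 2.33 Å to 2.44 Å, the card estimates 2.41 Å, and the calculation gives 2.29 Å; for O9-C3 eight of ten of the card's reactions have 1.97 Å to 2.07 Å, the card estimates 2.02 Å, and the calculation gives 1.97 Å.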